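The first thought on seeing `FC(F)(F)c1cccc(-c2ccc[c:5]([N:8]=[N+:9]=[N-:4])[n:3]2)c1>>FC(F)(F)c1cccc(-c2ccc[c:5]3[n:8][n:9][n:4][n:3]23)c1` is a simple one. The azide chain of N8, N9 and N4 hangs on C5, and C5 is also bonded to the ring nitrogen N3. The aryl ring with the trifluoromethyl group stands on the carbon at the other side of N3. N3-N4 is the bond that forms. The product as drawn holds a new five-membered ring with four nitrogens, fused to the old six-membered ring.

The step drawn here, read from left to right, is an azide-tetrazole ring closure.

The forecaster pictured the lone pair of N3 attacking the end nitrogen N4 while the azide bends out of its straight line. It reasoned that the trifluoromethyl group would make N3 a somewhat poorer nucleophile. It thought that the same group would help the azide end accept electrons. The forecaster argued that the closure would have to bend the linear azide and partly break up the delocalization of the six-membered ring. From those costs it guessed a barrier typical of closures of this kind. The forecaster expected the azide to be strongly bent at the top of the climb. It expected N3-N4 to be still open there, caught between the separate atoms and the finished bond. The forecaster concluded that the transition state would be central because the azide would have to distort so much.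

Now for the calculation. It locates a transition state with a single imaginary frequency of 290i cm-1. The path runs in one stage.

What does the step cost? Before any energy is quoted, barriers are counted from the reactant at its lowest located minimum; unless something else is named they are given in electronic energy, in the gas phase, at ωB97M-V/def2-TZVP//B3LYP-D3(BJ)/def2-SVP. The climb to the transition state comes out as a barrier of 20.1 kcal/mol in electronic energy above the reactant at its lowest located minimum at ωB97M-V/def2-TZVP//B3LYP-D3(BJ)/def2-SVP in the gas phase. The blind forecast of 24.0 kcal/mol for the barrier in electronic energy above the reactant at its lowest located minimum at ωB97M-V/def2-TZVP//B3LYP-D3(BJ)/def2-SVP in the gas phase lies 3.9 kcal/mol over the calculated value. For the step as a whole, the computed figure is a reaction energy in electronic energy between the separate, relaxed molecules of the two sides at ωB97M-V/def2-TZVP//B3LYP-D3(BJ)/def2-SVP in the gas phase that comes to -2.2 kcal/mol.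

How open is the new ring at the top of the climb? The optimised structure has N3-N4 measuring 1.96 Å at the transition state. The forecast of 2.00 Å for N3-N4 is 0.04 Å longer than the calculated value and counts as a hit. The path closes with N3-N4 measuring 1.36 Å at the product end of the path.

Lengths tell only part of the story, and the electrons come next. Here the charges are IAO charges and the bond orders are of Wiberg's kind, in the IAO basis, at B3LYP-D3(BJ)/def2-SVP. The bond being made has an N3-N4 bond order of 0.47 at the transition state, and N3-N4 stands at 39% of its change in bond order. Along the azide chain, the same structure carries a C5-N8 bond order of 1.18 and an N9-N4 bond order of 2.06. The ring nitrogen shows a charge of -0.33 e on N3 at the reactant end of the path and a charge of -0.19 e on N3 at the transition state. The azide end has a charge of -0.13 e on N4 at the reactant end of the path and a charge of -0.09 e on N4 at the transition state.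

As for where the saddle point lies along the path, the blind forecast that the transition state would be central does not hold: this is an early transition state.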